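The forecaster thought of the sulfur as soon as it saw `C[C:5]1=[N+:1]([O-:4])CCC1.CS[C:6]#[C:3]C>>CS[C:6]1=[C:3](C)[C@:5]2(C)CCC[N:1]2[O:4]1`. The step drawn here, read from left to right, is a 1,3-dipolar cycloaddition of a nitrone to an alkyne. Partner A is `C[C:5]1=[N+:1]([O-:4])CCC1`, which bears N1, O4 and C5, and partner B is `C[C:3]#[C:6]SC`, which bears C3 and C6.

Partner A is a five-membered ring with a methyl group on C5, a formal positive charge on N1 and a formal negative charge on O4. Partner B is an internal alkyne with a methyl group on C3 and a methylthio group on C6. Two bonds form in the step, C5-C3 and O4-C6, closing a new ring of five atoms. C5-N1 drops to a single bond, and the triple bond C3-C6 drops to a double bond.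

The forecaster reasoned that the lone pair on sulfur would polarize the triple bond. C3 should then be the electron-rich end and should attack the electrophilic C5, while O4 should close onto C6. From this the forecaster expected C5-C3 to be the shorter of the two forming bonds at the transition state, because the polarization should favour early overlap at that end. O4-C6 was thought to trail it, since the forecaster judged that the sulfur substituent and the electronegativity of oxygen would make that contact develop later. Substituents on both termini should raise the barrier. The linear triple bond would have to bend at the transition state, and the nitrone would have to give up its conjugation. The forecaster weighed these costs into a single figure for the barrier. The forecaster pictured both forming distances still above their final lengths and an alkyne bent only modestly. The forecaster concluded that a strongly exothermic step should pass through an early transition state.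

The optimised structures take up these points one at a time. The path has a single stage. The finished ring has a C5-C3 distance of 1.52 Å at the product end of the path and an O4-C6 distance of 1.38 Å. At the saddle point itself the optimised geometry has a C5-C3 distance of 2.19 Å at the transition state. The forecast of 2.20 Å for C5-C3 proved 0.01 Å too long, which counts as a hit. The same geometry places the oxygen end at an O4-C6 distance of 2.18 Å. The forecast of 2.40 Å for O4-C6 proved 0.22 Å too long.

Bond orders and charges come in next: the charges are IAO charges and the bond orders are of Wiberg's kind, in the IAO basis, at B3LYP-D3(BJ)/def2-SVP. The saddle point carries a bond order of 0.33 for C5-C3 at the transition state and a bond order of 0.28 for O4-C6. Among the bonds already present in the reactants, the same structure has a bond order of 1.31 for C5-N1, a bond order of 2.34 for C3-C6 and a bond order of 1.23 for N1-O4. The geometry also comes with a synchronicity of 0.88 at the transition state. C5-C3 has covered 34% of the way to its product bond order at the transition state, and O4-C6 has covered 27% of the way to its product bond order. On average the two forming bonds stand at 31% of their change in bond order. The blind forecast that the transition state would be early holds: the saddle point is early.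

What passes between the two molecules at the saddle point is a question of charge. Partner A has given up 0.05 e of charge at the transition state, and partner B has taken up 0.05 e of charge at the transition state. Turning to the orbitals of the separate molecules, partner A has the HOMO of partner A at -5.5 eV at B3LYP-D3(BJ)/def2-SVP and the LUMO of partner A at -0.2 eV at B3LYP-D3(BJ)/def2-SVP. Partner B has the HOMO of partner B at -5.8 eV at B3LYP-D3(BJ)/def2-SVP and the LUMO of partner B at 0.2 eV at B3LYP-D3(BJ)/def2-SVP. Across the two partners, the gap from the HOMO of partner A to the LUMO of partner B at B3LYP-D3(BJ)/def2-SVP, 5.7 eV, and the gap from the HOMO of partner B to the LUMO of partner A at B3LYP-D3(BJ)/def2-SVP, 5.6 eV, are about the same.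

What remains is the energy of the step, and here a convention is needed: unless something else is named, barriers are counted from the separated molecules and given in electronic energy, in the gas phase, at ωB97M-V/def2-TZVP//B3LYP-D3(BJ)/def2-SVP. For the step as a whole, the calculation arrives at a reaction energy of -46.4 kcal/mol in electronic energy between the separate, relaxed molecules of the two sides at ωB97M-V/def2-TZVP//B3LYP-D3(BJ)/def2-SVP in the gas phase. On the side of deformation, the electronic distortion energy of partner A at B3LYP-D3(BJ)/def2-SVP in the gas phase, 14.8 kcal/mol, and that of partner B, 14.6 kcal/mol, are about the same. The same structures allow a partition of the climb: the 14.8 kcal/mol of electronic energy to distort partner A, the 14.6 kcal/mol of electronic energy to distort partner B and the electronic interaction energy of -20.0 kcal/mol between them add up to the barrier of 9.4 kcal/mol in electronic energy above the separated molecules at B3LYP-D3(BJ)/def2-SVP in the gas phase. The calculation's final figure for the climb is a barrier that comes to 14.9 kcal/mol in electronic energy above the separated molecules at ωB97M-V/def2-TZVP//B3LYP-D3(BJ)/def2-SVP in the gas phase. The blind forecast of 15.0 kcal/mol for the barrier in electronic energy above the separated molecules at ωB97M-V/def2-TZVP//B3LYP-D3(BJ)/def2-SVP in the gas phase proved 0.1 kcal/mol too high, which counts as a hit.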